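`C([CH:2]=[O:3])[CH2:1][CH:4]=[O:9]`

Six atoms make up the ring in which the bonds change at the saddle point: H1, C1, C4, O9, C2 and O3. The starting material is the dialdehyde `O=CCCC=O`, drawn with labels as `C([CH:2]=[O:3])[CH2:1][CH:4]=[O:9]`. C1 is the methylene carbon next to the aldehyde carbon C4, and it carries H1. The other aldehyde group, C2 with its oxygen O3, sits at the opposite end of the chain.

Reading round that ring against the product `C1[C@@H:2]([OH:3])[O:9][CH:4]=[CH:1]1`, the changes are these. C1-H1 breaks and O3-H1 forms, so the hydrogen moves from carbon to the oxygen of the distant aldehyde. O9-C2 forms, and this new bond closes a five-membered ring in the product. C4-C1 rises to a double bond, O9-C4 drops to a single bond, and C2-O3 drops to a single bond. The product is a cyclic enol ether that carries a hydroxyl group on C2, the carbon next to the ring oxygen.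

The saddle point and the minima on both sides were optimised at B3LYP-D3(BJ)/def2-SVP; every other level is a single point on those geometries. How high is the climb at the geometry's own level? What do the other levels give for it? How much does the number move between them?

A word on conventions: what follows is electronic energy at B3LYP-D3(BJ)/def2-SVP in the gas phase wherever nothing else is named, with each barrier counted from the minimum at the reactant end of the path. For this hydrogen shift with ring closure the calculation gives a barrier of 42.9 kcal/mol in electronic energy above the minimum at the reactant end of the path at B3LYP-D3(BJ)/def2-SVP in the gas phase. With the same functional and the dispersion term left out, the calculation gives a barrier of 43.9 kcal/mol in electronic energy above the minimum at the reactant end of the path at B3LYP/def2-SVP//B3LYP-D3(BJ)/def2-SVP in the gas phase. The next functional gives a barrier of 45.8 kcal/mol in electronic energy above the minimum at the reactant end of the path at M06-2X/def2-TZVP//B3LYP-D3(BJ)/def2-SVP in the gas phase. The third gives a barrier of 44.5 kcal/mol in electronic energy above the minimum at the reactant end of the path at ωB97M-V/def2-TZVP//B3LYP-D3(BJ)/def2-SVP in the gas phase.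

Now the energy between the two ends of the path. At the geometry's own level the calculation gives a reaction energy of 8.4 kcal/mol in electronic energy between the minima at the two ends of the path at B3LYP-D3(BJ)/def2-SVP in the gas phase. Next comes a reaction energy of 8.5 kcal/mol in electronic energy between the minima at the two ends of the path at B3LYP/def2-SVP//B3LYP-D3(BJ)/def2-SVP in the gas phase. Then the calculation gives a reaction energy of 2.4 kcal/mol in electronic energy between the minima at the two ends of the path at M06-2X/def2-TZVP//B3LYP-D3(BJ)/def2-SVP in the gas phase, and after that a reaction energy of 4.7 kcal/mol in electronic energy between the minima at the two ends of the path at ωB97M-V/def2-TZVP//B3LYP-D3(BJ)/def2-SVP in the gas phase.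

That leaves the shifts of the barrier against the geometry's own level, in the same order. According to the calculation, at B3LYP-D3(BJ)/def2-SVP, in electronic energy, the D3(BJ) dispersion term moves the barrier, counted from the minimum at the reactant end of the path, by 1.0 kcal/mol, which counts as about the same. Going from B3LYP-D3(BJ)/def2-SVP to M06-2X/def2-TZVP//B3LYP-D3(BJ)/def2-SVP, in electronic energy in the gas phase, raises the barrier, counted from the minimum at the reactant end of the path, by 2.9 kcal/mol. Going from B3LYP-D3(BJ)/def2-SVP to ωB97M-V/def2-TZVP//B3LYP-D3(BJ)/def2-SVP, in electronic energy in the gas phase, raises the barrier, counted from the minimum at the reactant end of the path, by 1.7 kcal/mol.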